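The bonds to be made and broken stand between the labelled atoms of `C/[CH:9]=[CH:3]/[CH-:1][N+:8]#[C:5]C1CCCC1>>C[C@@H:9]1[CH:3]=[CH:1][N:8]=[C:5]1C1CCCC1`. As drawn, from left to right, this step is a 1,5-electrocyclisation of a C-vinyl nitrile ylide. The one bond that has to be made is C5-C9, which joins the two ends of the chain C9, C3, C1, N8, C5; no link between two atoms is broken outright, and the other drawn changes are changes of bond multiplicity. In the reactant, neutral overall, C9 carries a methyl group and one hydrogen and is double-bonded to C3, which carries one hydrogen. C1 carries one hydrogen and the formal negative charge. N8 carries the formal positive charge and is triple-bonded to C5, whose other substituent is a cyclopentyl ring. C3-C9 drops to a single bond, C1-C3 rises to a double bond, and C5-N8 is drawn double in the product in place of triple. New in the product is an uncharged five-membered ring closed by C5-C9, in which C9 is a stereocentre, drawn as one enantiomer, and C5 is a doubly bonded ring carbon bearing the cyclopentyl ring. Barriers from the reactant at its lowest located minimum, in electronic energy, in the gas phase, on geometries optimised at B3LYP-D3(BJ)/def2-SVP. 13.3 kcal/mol at M06-2X/def2-TZVP, 9.8 kcal/mol at ωB97M-V/def2-TZVP: this step's barrier moves by -3.5 kcal/mol between the two. The moves of 145 steps computed alike in its class have the median -3.0 kcal/mol; between -3.4 kcal/mol and -2.6 kcal/mol fall eight of ten moves: this step lies under the lower end of that span. For a next step computed alike, put the ωB97M-V/def2-TZVP barrier at the M06-2X/def2-TZVP barrier plus the class's median, allowance 0.4 kcal/mol: the sum lay that near in eight of ten or more of the steps counted. This step's own barriers, 13.3 kcal/mol at M06-2X/def2-TZVP and 9.8 kcal/mol at ωB97M-V/def2-TZVP, differ by 3.5 kcal/mol; with the median added the sum reads 10.3 kcal/mol and misses by 0.5 kcal/mol: outside the allowance. This step belongs to the 145 steps counted.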